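In `C[C:1]1=[C:9](N)C[N:8](C)[C:7]1=[O:6]>>C[C:1](=[C:7]=[O:6])[C:9]1(N)C[N:8]1C`, the reactant is a five-membered cyclic amide whose ring runs through C1, C9, a methylene carbon, N8 and C7. A methyl group sits on C1, an amino group on C9 and a second methyl group on N8, while C7 carries the carbonyl oxygen O6 and is joined to both C1 and N8. C1 and C9 share the one carbon-carbon double bond of the ring, and the methylene carbon links C9 to N8. What is called its class here: steps of two public data sets, computed anew, whose bonds form, break and change in order between the same elements and in the same pattern as this one's. Reactant and product are neutral isomers, with one molecule on each side of the arrow and no formal charge drawn on either. The amide bond N8-C7 breaks, and N8 takes up a new bond to C9, across the ring. C9-C1 drops to a single bond, and C7-C1 rises to a double bond. The double bond between C7 and O6 is drawn on both sides of the arrow. The amino group and the two methyl groups take part in no bond change, and no hydrogen moves from one atom to another. At the saddle point, N8, C9, C1 and C7 form a four-membered ring, and C7-O6 lies outside it. New in the product are a three-membered aziridine ring of C9, the methylene carbon and N8, and a ketene unit in which C7 is doubly bound to C1 and to O6; C9 now bears the amino group and C1 as its substituents. Both barriers are electronic energies in the gas phase, counted from the minimum at the reactant end of the path, on geometries from B3LYP-D3(BJ)/def2-SVP. From B3LYP/def2-SVP to B3LYP-D3(BJ)/def2-SVP this step's barrier goes from 74.9 kcal/mol to 74.6 kcal/mol: by -0.3 kcal/mol. That move has a median of -0.4 kcal/mol in its class (181 steps computed alike) and runs from -1.1 kcal/mol to +0.1 kcal/mol in eight of ten: this step lies inside that span. The class's median move, -0.4 kcal/mol, is small: what counts on a next step of this class computed alike is the allowance: the barrier at B3LYP/def2-SVP with the median added came within 0.7 kcal/mol of the barrier at B3LYP-D3(BJ)/def2-SVP in eight of ten or more of these steps. On this step itself 74.9 kcal/mol with the median added gives 74.5 kcal/mol, 0.1 kcal/mol from the 74.6 kcal/mol at B3LYP-D3(BJ)/def2-SVP: within that allowance; with nothing added the two barriers lie 0.3 kcal/mol apart; this step is one of the 181 steps counted.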